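Two carbon-carbon bonds have to be made between `C1C[C:6]([CH:8]=[CH2:9])=[CH:2]C1` and `O=[N+]([O-])[CH:3]=[CH2:1]`, and the fork lies in which end meets which. On path 3 and path 4, C9-C3 forms and C2-C1 forms. On path 1 and path 2, C9-C1 forms and C2-C3 forms. The remaining changes are common to all four paths as drawn: C8-C6 rises to a double bond, while C9-C8, C6-C2 and the bond between C1 and C3 each drop to a single bond. No bond is broken outright.

The labels say what the two pairings mean. C9 is the methylene end of the vinyl group, C2 is the ring carbon of the cyclopentene double bond, C3 carries the nitro group and C1 is the methylene end of the nitroalkene. In the first pairing the nitro-bearing carbon is joined to the methylene end C9, as in `O=[N+]([O-])[C@@H:3]1[CH2:9][CH:8]=[C:6]2CCC[C@@H:2]2[CH2:1]1` and `O=[N+]([O-])[C@H:3]1[CH2:9][CH:8]=[C:6]2CCC[C@@H:2]2[CH2:1]1`. In the second it is joined to the ring carbon C2, next to the ring fusion, as in `O=[N+]([O-])[C@H:3]1[CH2:1][CH2:9][CH:8]=[C:6]2CCC[C@H:2]21` and `O=[N+]([O-])[C@H:3]1[CH2:1][CH2:9][CH:8]=[C:6]2CCC[C@@H:2]21`. Within each pairing the two products differ in the configuration at C3 relative to C2, and the paths go by the shape of their transition states: path 3 and path 1 are endo, path 4 and path 2 are exo. In each case the reacting atoms form a ring of six atoms at the transition state.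

Three questions are open. How far have the new bonds come at each saddle point? Which of the two has come further? How high is each barrier from the common zero?

For the first two, bond orders are Wiberg bond orders in the IAO basis and charges are IAO charges, at B3LYP-D3(BJ)/def2-SVP. On the position along the path, the transition state is early in all four paths. For path 3, the two forming bonds have made 33% of their change in bond order on average at the transition state of path 3, and C2-C1 is further along than C9-C3 at the transition state of path 3. For its exo counterpart, the two forming bonds have made 34% of their change in bond order on average at the transition state of path 4, and at the transition state of path 4, C9-C3 is less advanced than C2-C1. In the other pairing, the two forming bonds have made 33% of their change in bond order on average at the transition state of path 1, and at the transition state of path 1, C2-C3 is less advanced than C9-C1. Finally, the two forming bonds have made 32% of their change in bond order on average at the transition state of path 2, and at the transition state of path 2, C2-C3 is less advanced than C9-C1. In every one of these statements the bond named as further along is the one to C1, the methylene end of the nitroalkene.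

How evenly do the two bonds develop? The four saddle points can be set side by side, in rising order of the synchronicity at the transition state: path 1, 0.55; path 2, 0.70, and path 3, 0.73, and path 4, 0.75, about the same.

Now the energies: energies are given in electronic energy at ωB97M-V/def2-TZVP//B3LYP-D3(BJ)/def2-SVP in the gas phase, unless something else is named, and a barrier is counted from the separated molecules. Path 3 has a 12.7 kcal/mol barrier in electronic energy above the separated molecules at ωB97M-V/def2-TZVP//B3LYP-D3(BJ)/def2-SVP in the gas phase on path 3. Path 4 comes to a 15.2 kcal/mol barrier in electronic energy above the separated molecules at ωB97M-V/def2-TZVP//B3LYP-D3(BJ)/def2-SVP in the gas phase on path 4. Path 1 shows a 12.2 kcal/mol barrier in electronic energy above the separated molecules at ωB97M-V/def2-TZVP//B3LYP-D3(BJ)/def2-SVP in the gas phase on path 1. Path 2 has a 13.4 kcal/mol barrier in electronic energy above the separated molecules at ωB97M-V/def2-TZVP//B3LYP-D3(BJ)/def2-SVP in the gas phase on path 2. Across the four, the calculation gives a range of 3.0 kcal/mol between the lowest and the highest value of the barrier in electronic energy above the separated molecules at ωB97M-V/def2-TZVP//B3LYP-D3(BJ)/def2-SVP in the gas phase in the series, and the highest barrier in electronic energy above the separated molecules at ωB97M-V/def2-TZVP//B3LYP-D3(BJ)/def2-SVP in the gas phase in the series is 15.2 kcal/mol, on path 4. Between the two exo paths, the barrier in electronic energy above the separated molecules at ωB97M-V/def2-TZVP//B3LYP-D3(BJ)/def2-SVP in the gas phase on path 4, 15.2 kcal/mol, is higher than that on path 2, 13.4 kcal/mol. Within the pairing that joins C3 to C2, from path 2 to path 1 the barrier in electronic energy above the separated molecules at ωB97M-V/def2-TZVP//B3LYP-D3(BJ)/def2-SVP in the gas phase goes down by 1.2 kcal/mol, from 13.4 kcal/mol to 12.2 kcal/mol.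

The product side is a separate matter. Path 3 ends at a reaction energy of -49.5 kcal/mol in electronic energy between the separate, relaxed molecules of the two sides at ωB97M-V/def2-TZVP//B3LYP-D3(BJ)/def2-SVP in the gas phase on path 3, and path 1 at a reaction energy of -47.9 kcal/mol in electronic energy between the separate, relaxed molecules of the two sides at ωB97M-V/def2-TZVP//B3LYP-D3(BJ)/def2-SVP in the gas phase on path 1.

What remains is the contest between the two endo paths, which differ in the pairing of ends. Here the barrier in electronic energy above the separated molecules at ωB97M-V/def2-TZVP//B3LYP-D3(BJ)/def2-SVP in the gas phase of path 3 and that of path 1 lie 0.5 kcal/mol apart, which counts as about the same. As the computed verdict, path 1 and path 3 lie too close to name a winner.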